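`O[C:4]([CH:13]=[C:2]=[O:1])=[CH2:9]>>O[C@@:4]12[C:2](=[O:1])[C@@H:13]1[CH2:9]2` is the first reaction; `C[N:7]=[O:8].C/C=[CH:5]\[NH2:10]>>C/C=[CH:5]\[O:8][N:7](C)[NH2:10]` is the second reaction. Do these barriers stand in the same order, and the same distance apart, in free energy as in electronic energy?

Nothing can be said on that until it is clear what each reaction is. Take the first reaction on its own. What is the starting material? Its one reactant, `O[C:4]([CH:13]=[C:2]=[O:1])=[CH2:9]`, is a chain of four carbons. C2 and O1 are the carbonyl end of a ketene unit, in which C2 is also doubly bonded to C13. C13 bears one hydrogen and is singly bonded to C4. C4 bears a hydroxyl group and a double bond to the methylene carbon C9. Which bonds must change to reach `O[C@@:4]12[C:2](=[O:1])[C@@H:13]1[CH2:9]2`? C4-C2 forms and C13-C9 forms. C4-C9 drops to a single bond, and C13-C2 drops to a single bond. Every atom keeps the neighbours it had and some get a new one. What is there at the end that was not there at the start? The product holds two three-membered rings that share one edge. One ring contains the carbonyl carbon, the other the methylene carbon, and the hydroxyl group stands on a carbon common to both. The ketene unit and the terminal alkene are gone, while O1 is still drawn doubly bonded to C2, now as a ring ketone.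

Now the second reaction, with the same questions. `C[N:7]=[O:8]` is a nitroso compound: N7 bears a methyl group and is doubly bonded to O8. `C/C=[CH:5]\[NH2:10]` is an enamine: C5 bears the amino nitrogen N10 and one hydrogen, and is doubly bonded to a carbon that bears a methyl group. Which bonds must change here? N7-N10 forms and C5-O8 forms; N10-C5 breaks; N7-O8 drops to a single bond. In `C/C=[CH:5]\[O:8][N:7](C)[NH2:10]` the oxygen O8 stands on C5 where the amino nitrogen stood, and N7 carries three groups: its methyl group, O8 and N10. The amino group keeps both of its hydrogens, and the carbon-carbon double bond is drawn unchanged. At the transition state the reacting atoms form a ring of four atoms, C5, N10, N7 and O8.

Where are the two alike, read off the drawings? In each, two bonds form, double bonds are given up for single ones, and one product molecule stands to the right of the arrow. Where are they unlike? Nitrogen occurs in the second reaction alone. Rings appear in the product of the first reaction alone, while the product of the second reaction is an open chain. A bond breaks in the second reaction alone. These are several differences, and the drawings may hold others. What of the count of molecules and the part of hydrogen? By the count of the calculation, two molecules go into the second reaction, one into the first reaction; in neither is a hydrogen among the atoms whose bonds form or break.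

Before any energy is named, the sceptic asks at what level it stands and from where it is counted. All barriers here stand at ωB97M-V/def2-TZVP on geometries from B3LYP-D3(BJ)/def2-SVP in the gas phase; the first reaction's barriers are counted from the minimum at the reactant end of the path, the second's from the separated molecules. And where do the terms beyond the electronic energy come from? Temperature 298.15 K; zero-point and thermal terms from the frequencies at B3LYP-D3(BJ)/def2-SVP. Now the barrier of each reaction, in five kinds of energy. From electronic energy to free energy, the first reaction's barrier in kcal/mol reads 64.0, 62.3 (zero-point energy added), 62.1 (enthalpy), 62.8 (free energy, harmonic, 1 atm), 62.7 (free energy, low modes after Grimme, 1 M). The barrier of the second reaction, kind by kind, in kcal/mol: 59.4 (electronic energy), 61.4 (with zero-point energy), 60.2 (enthalpy), 74.0 (free energy, harmonic, 1 atm), 72.2 (free energy, low modes after Grimme, 1 M).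

What does zero-point energy do to each barrier? In the calculation, adding zero-point energy moves the first reaction's barrier by -1.7 kcal/mol and the second reaction's by +2.0 kcal/mol: the first reaction's step is the lower by 3.7 kcal/mol. Which step of the five-fold walk counts for most in each reaction? The computed steps show that the step that moves the barrier most is zero-point energy in the first reaction (-1.7 kcal/mol) and the entropy term in the second (+13.8 kcal/mol). How does the step from enthalpy to free energy come out in each? Computed side by side, going from enthalpy to free energy (harmonic, 1 atm) moves the second reaction's barrier by +13.8 kcal/mol and the first reaction's by +0.7 kcal/mol: the second reaction's step is the higher by 13.1 kcal/mol. The fifth kind of energy also changes the standard state; what does that change do? At 298.15 K a move of the standard state from 1 atm to 1 M takes 1.9 kcal/mol (RT ln 24.46) off a free-energy barrier where two molecules become one saddle point, as in the second reaction; where one species goes in, as in the first reaction, it changes nothing. Now back to the opening question. By the calculation, the first reaction's barrier is the higher by 4.6 kcal/mol in electronic energy and the lower by 9.5 kcal/mol in free energy (low modes after Grimme, 1 M): the two have changed places. Is this pair alone in its step from enthalpy to free energy? On that count, the step from enthalpy to free energy is the higher for the reaction from two molecules, as in 100 of 100 pairs of this kind. At the saddle point the two partners are one structure: what were free motions of two whole molecules are vibrations of one; that costs entropy, and so free energy at 298.15 K.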